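Which bonds change in the step `COC(=O)[C:6](/[CH:3]=[N:1]/c1cccc(Cl)c1)=[N+:2]=[N-:4]>>COC(=O)[c:6]1[cH:3][n:1](-c2cccc(Cl)c2)[n:4][n:2]1`, and how high is its barrier?

The step drawn here, read from left to right, is a ring closure of an alpha-diazoimine to a 1,2,3-triazole.

One bond has to be made, N1-N4, and none is drawn as broken. N1-N4 forms between the imine nitrogen and the terminal nitrogen of the diazo group. Alongside it, C3-C6 gains double-bond character, and N1-C3 and N2-C6 each drop to a single bond. N2-N4 is present on both sides of the arrow.

In the reactant, the five atoms concerned make up a chain: N1, C3, C6, N2, N4, with N1 and N4 at its ends. C6 carries the methyl ester group through the carbonyl carbon, and it is joined to C3 and to N2. C3 bears one hydrogen and a double bond to N1. N1 carries the aryl group, a benzene ring with chlorine at the position meta to N1. The diazo group is drawn with a formal positive charge on N2 and a formal negative charge on N4, and the molecule as a whole is neutral. The aryl ring is the one ring in the reactant.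

The product holds a new five-membered ring of three nitrogens and two carbons, closed by N1-N4. N1 now bears the aryl group and is bonded to both C3 and N4. C3 keeps its hydrogen, C6 keeps the methyl ester group, and the formal charges of the diazo group are gone.

Electronic energies in the gas phase, barriers from the reactant at its lowest located minimum; both levels on geometries from B3LYP-D3(BJ)/def2-SVP.

From B3LYP-D3(BJ)/def2-SVP to B3LYP-D3(BJ)/def2-TZVP this step's barrier goes from 7.4 kcal/mol to 8.5 kcal/mol: by +1.1 kcal/mol.

The 64 steps of its class computed alike show +1.0 kcal/mol in the median for that change, eight of ten between +0.4 kcal/mol and +1.3 kcal/mol: this step lies inside that span.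

A next step of this class computed alike: its barrier at B3LYP-D3(BJ)/def2-SVP plus the class's median, give or take 0.6 kcal/mol, is what to expect at B3LYP-D3(BJ)/def2-TZVP: it held in eight of ten or more of these steps.

Held against this step: the sum, 8.4 kcal/mol, lies 0.1 kcal/mol from the barrier at B3LYP-D3(BJ)/def2-TZVP, 8.5 kcal/mol: inside the allowance.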